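`FC[C:9](CF)=[O+:7][O-:4].C1COC(C[OH:3])O1`

Note to self, start with the groups: C9, the carbon of the carbonyl oxide, carries two fluoromethyl groups, and O7 on C9 carries O4; O3 belongs to a hydroxyl group on a methylene carbon, and that methylene hangs on the ring carbon between the two oxygens of a dioxolane: `FC[C:9](CF)=[O+:7][O-:4].C1COC(C[OH:3])O1>>FC[C:9](CF)([O:7][OH:4])[O:3]CC1OCCO1`.

As drawn, from left to right, this step is an addition of the O-H bond of a single water or alcohol molecule across a carbonyl oxide, computed in the gas phase.

Left side, two molecules. In the carbonyl oxide, C9 is double-bonded to O7; O7 has a formal plus charge and the terminal O4 a formal minus charge. The alcohol is neutral, with H3 on O3. Its dioxolane is a five-membered ring of three carbons and two oxygens. Right side, one neutral molecule: `[OH:4][O:7][C:9](CF)(CF)[O:3]CC1OCCO1`. C9 is bonded there to four atoms: the two fluoromethyl carbons, O3 and O7. Two bonds are new. C9-O3 forms between the oxide carbon and the alcohol oxygen, and O4-H3 forms at the terminal oxygen. O3-H3 breaks: H3 passes from O3 to O4. C9-O7 drops to a single bond. O7 now links C9 to O4, and O4 with H3 ends a hydroperoxy group. O3 is now an ether oxygen between C9 and the methylene carbon.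

Electronic energies in the gas phase are used throughout; both levels are run on one set of geometries, from B3LYP-D3(BJ)/def2-SVP; a reaction energy is the difference between the separate, relaxed molecules of the two sides.

From B3LYP/def2-SVP to B3LYP-D3(BJ)/def2-SVP this step's reaction energy goes from -48.2 kcal/mol to -54.3 kcal/mol, a shift of -6.1 kcal/mol.

In this class, with 124 steps counted, the shift has its median at -4.9 kcal/mol; -6.9 kcal/mol to -2.9 kcal/mol holds eight of ten; this step, not one of those counted, lies inside that span.

For a further step of this class, the class's rule gives that step's reaction energy at B3LYP-D3(BJ)/def2-SVP as the one at B3LYP/def2-SVP less 4.9 kcal/mol, with a margin of 2.0 kcal/mol (how far that span reaches from its median); such a margin covers the move from one level to the other and says nothing of the error left at the second.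

Applied to this step, the rule turns -48.2 kcal/mol into -53.1 kcal/mol (less 4.9 kcal/mol); the calculation at B3LYP-D3(BJ)/def2-SVP has -54.3 kcal/mol; the two values lie 1.2 kcal/mol apart, inside the margin; without the median shift the two values lie 6.1 kcal/mol apart.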